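In `COc1ccc(/[CH:7]=[N+:6](/C)[O-:9])cc1`, C7 carries a para-methoxyphenyl group and a hydrogen, and its neighbour N6 carries a methyl group and O9. In `C[C:2]#[C:4]Br`, C2 bears a methyl group and C4 bears a bromine. The step as drawn is `COc1ccc(/[CH:7]=[N+:6](/C)[O-:9])cc1.C[C:2]#[C:4]Br>>COc1ccc([C@@H:7]2[N:6](C)[O:9][C:2](C)=[C:4]2Br)cc1`. The step drawn here, read from left to right, is a 1,3-dipolar cycloaddition of a nitrone to an alkyne. Two bonds form, C7-C4 and O9-C2, and C7-N6 drops to a single bond. The product is a ring of five atoms with a double bond between C2 and C4.

The forecaster reasoned that the alkyne lacked any carbonyl or similar acceptor. The forecaster judged that neither partner was strongly polarized. The barrier should then depend mainly on the distortion needed to bend the alkyne and pyramidalize C7. Charge transfer should add only limited stabilization. The barrier was expected to exceed that for an electron-poor alkyne. The reaction energy should be negative, since two pi bonds would be exchanged for two new sigma bonds. The forecaster argued that relief of the linear triple bond would add to this release. It reasoned that lost aryl conjugation at the former carbon-nitrogen double bond would offset part of it.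

Unless the sentence names something else, read every energy as electronic energy at ωB97M-V/def2-TZVP on geometries from B3LYP-D3(BJ)/def2-SVP in the gas phase and every barrier as measured from the separated molecules. The saddle point presents a barrier that comes to 14.4 kcal/mol in electronic energy above the separated molecules at ωB97M-V/def2-TZVP//B3LYP-D3(BJ)/def2-SVP in the gas phase. On the height of this saddle point, the blind forecast of 20.0 kcal/mol for the barrier in electronic energy above the separated molecules at ωB97M-V/def2-TZVP//B3LYP-D3(BJ)/def2-SVP in the gas phase turned out 5.6 kcal/mol too high.

The kind of energy comes next. Zero-point energy brings a barrier that comes to 15.2 kcal/mol in electronic energy with zero-point energy above the separated molecules at ωB97M-V/def2-TZVP//B3LYP-D3(BJ)/def2-SVP in the gas phase. Enthalpy yields a barrier that comes to 14.8 kcal/mol in enthalpy above the separated molecules at ωB97M-V/def2-TZVP//B3LYP-D3(BJ)/def2-SVP in the gas phase. Free energy gives a barrier that comes to 27.0 kcal/mol in free energy (harmonic, 1 atm) above the separated molecules at ωB97M-V/def2-TZVP//B3LYP-D3(BJ)/def2-SVP in the gas phase. The low-mode treatment yields a barrier that comes to 28.0 kcal/mol in free energy (low modes after Grimme, 1 atm) above the separated molecules at ωB97M-V/def2-TZVP//B3LYP-D3(BJ)/def2-SVP in the gas phase. The standard state of a free energy for a dissolved species is a fixed reference concentration on the molar scale, in place of the reference pressure of a gas. On that reference, the harmonic treatment gives a barrier that comes to 25.1 kcal/mol in free energy (harmonic, 1 M) above the separated molecules at ωB97M-V/def2-TZVP//B3LYP-D3(BJ)/def2-SVP in the gas phase. The low-mode treatment then gives a barrier that comes to 26.1 kcal/mol in free energy (low modes after Grimme, 1 M) above the separated molecules at ωB97M-V/def2-TZVP//B3LYP-D3(BJ)/def2-SVP in the gas phase.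

The geometries now stay fixed while the level of theory varies. On the geometries optimised at B3LYP-D3(BJ)/def2-SVP, the saddle point's and those of the minima on both sides, the barrier in electronic energy above the separated molecules in the gas phase comes to 9.9 kcal/mol at B3LYP-D3(BJ)/def2-SVP, 18.7 kcal/mol at B3LYP/6-31G(d), 11.9 kcal/mol at M06-2X/6-31G(d), 17.8 kcal/mol at ωB97X-D/def2-TZVP and 14.4 kcal/mol at ωB97M-V/def2-TZVP. Level by level, set against B3LYP-D3(BJ)/def2-SVP, M06-2X/6-31G(d)//B3LYP-D3(BJ)/def2-SVP raises the barrier, counted from the separated molecules, by 2.0 kcal/mol; both barriers are in electronic energy in the gas phase. Next, set against B3LYP-D3(BJ)/def2-SVP, ωB97X-D/def2-TZVP//B3LYP-D3(BJ)/def2-SVP raises the barrier, counted from the separated molecules, by 7.9 kcal/mol; both barriers are in electronic energy in the gas phase. Then, set against B3LYP-D3(BJ)/def2-SVP, B3LYP/6-31G(d)//B3LYP-D3(BJ)/def2-SVP raises the barrier, counted from the separated molecules, by 8.8 kcal/mol; both barriers are in electronic energy in the gas phase.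

The path closes with a -39.2 kcal/mol reaction energy in electronic energy between the minima at the two ends of the path at B3LYP-D3(BJ)/def2-SVP in the gas phase. It carries a -45.3 kcal/mol reaction energy in electronic energy between the minima at the two ends of the path at ωB97M-V/def2-TZVP//B3LYP-D3(BJ)/def2-SVP in the gas phase. The step has a -52.0 kcal/mol reaction energy in electronic energy between the separate, relaxed molecules of the two sides at ωB97M-V/def2-TZVP//B3LYP-D3(BJ)/def2-SVP in the gas phase. The blind forecast of -37.0 kcal/mol for the reaction energy in electronic energy between the separate, relaxed molecules of the two sides at ωB97M-V/def2-TZVP//B3LYP-D3(BJ)/def2-SVP in the gas phase turned out 15.0 kcal/mol too high.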